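`C[Si](C)(C)O[C:7]1=[CH:5][CH2:1]C[CH2:8]1`

A silyloxy oxygen, bearing a trimethylsilyl group, sits on C7, the ring carbon next to the reacting carbon C8, in `C[Si](C)(C)O[C:7]1=[CH:5][CH2:1]C[CH2:8]1>>C[Si](C)(C)O[C:7]1=[CH:8]C[CH:1]=[CH:5]1.[H][H]`. As drawn, from left to right, this step is a loss of dihydrogen from a five-membered ring (a 1,4-elimination across the ring). The reactant is the silyl enol ether of cyclopentanone: a five-membered carbocycle whose one double bond, C5-C7, joins the oxygen-bearing carbon C7 to C5, which carries one hydrogen. Going round the ring from C5, the next atom is C1, a methylene carbon that carries H1 and a second hydrogen. An unlabelled methylene carbon then links C1 to C8, a third methylene carbon, which carries H8 and a second hydrogen and closes the ring onto C7. The two carbons that give up hydrogen, C1 and C8, thus flank the double bond, one on each side, and are also linked through the unlabelled methylene. C5 and C7 are the interior atoms of the four-carbon stretch C1, C5, C7, C8, and they lose no atom. The oxygen, the silicon and its three methyl groups keep all their bonds as drawn. Two bonds break, H1-C1 and C8-H8, and one new bond forms, H1-H8, which leaves as dihydrogen. In the ring, C1-C5 rises to a double bond, C7-C8 rises to a double bond, and C5-C7 drops to a single bond. The ring keeps all five of its atoms, and no ring bond breaks or forms. The product is a cyclopentadiene with the silyloxy group on C7; C1 and C8 each bear one hydrogen. On geometries from B3LYP-D3(BJ)/def2-SVP throughout: electronic energies in the gas phase, with barriers from the reactant at its lowest located minimum. Between B3LYP-D3(BJ)/def2-SVP and B3LYP-D3(BJ)/def2-TZVP this step's barrier moves by +0.3 kcal/mol: from 62.1 kcal/mol to 62.4 kcal/mol. Of its class 159 steps are computed alike: for them that move has a median of +0.9 kcal/mol, and eight of ten lie between +0.2 kcal/mol and +1.7 kcal/mol: this step lies inside that span. What to allow for on a next step of this class computed alike: 0.8 kcal/mol around the barrier at B3LYP-D3(BJ)/def2-SVP with the class's median added, as in eight of ten or more of these steps. For this step too the sum came within the allowance: 63.0 kcal/mol, 0.6 kcal/mol from its barrier at B3LYP-D3(BJ)/def2-TZVP; with nothing added the two barriers lie 0.3 kcal/mol apart; this step is itself among the 159 steps counted.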